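A: The bonds to settle in `C[Si](C)(C)[C@@H:5]1[C:3](=O)[CH:8]=[C:6]1C1OCCO1>>C[Si](C)(C)/[CH:5]=[C:6](\C1OCCO1)[CH:8]=[C:3]=O` are four: C3-C5 breaks, C3-C8 rises to a double bond, C6-C5 rises to a double bond, and C8-C6 drops to a single bond.

B: Does anything form from scratch?

A: Nothing. One bond breaks, and the other three changes are changes of order between atoms that stay joined.

B: Walk me round the reactant, `C[Si](C)(C)[C@@H]1C(=O)C=C1C1OCCO1`. Which atom carries what?

A: It is a four-membered ring of C3, C5, C6 and C8. C3 is the carbonyl carbon. C5 carries the trimethylsilyl group and one hydrogen, and it is the one stereocentre of the ring. C8 carries one hydrogen and is doubly bonded to C6. C6 also carries the five-membered ring with its two oxygens, and none of the bonds in that ring changes.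

B: So the break at C3-C5 cuts the ring between the carbonyl carbon and the silyl-bearing carbon. What is left?

A: An open chain, `C[Si](C)(C)/[CH:5]=[C:6](/[CH:8]=[C:3]=O)C1OCCO1`. Read from the silicon, it runs C5, C6, C8, C3, and then the oxygen.

B: And the double bonds?

A: C5 and C6 are doubly bonded, C8 and C6 are singly bonded, and C3 has double bonds to both C8 and its oxygen. That end of the chain is a ketene, and the five-membered ring stays on C6.

B: C5 is then a doubly bonded carbon with its silyl group and its hydrogen, and the stereocentre is gone. How high is the pass between these two structures?

A: Each number in a solvent rests on single points at the gas-phase geometries, in electronic energy at B3LYP-D3(BJ)/def2-SVP, and is set against the gas phase; the barrier is counted from the minimum at the reactant end of the path; up to 0.5 kcal/mol counts as about the same.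

B: In the calculation, breaking C3-C5 meets a barrier of 25.1 kcal/mol in the gas phase.

A: In acetonitrile the conductor-like model raises the barrier by 1.5 kcal/mol and SMD raises it by 1.6 kcal/mol.

B: In toluene the conductor-like model raises the barrier by 0.8 kcal/mol and SMD raises it by 0.9 kcal/mol.

A: In the conductor-like model the barrier comes out 0.7 kcal/mol higher in acetonitrile than in toluene.

B: By charge is meant the IAO charge.

A: The labelled atoms are C3, C5, C6 and C8, the ring carbons as drawn in the reactant, and at them C3-C5 breaks, C3-C8 rises to a double bond, C6-C5 rises to a double bond, and C8-C6 drops to a single bond.

B: Signs aside, the labelled atoms bear 0.16 e more charge at the transition state than at the reactant end of the path.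

A: In every 100 steps computed alike whose labelled atoms bear over 0.10 e more charge, signs aside, at the transition state, acetonitrile in the conductor-like model lowers the barrier in 62, raises it in 17 and leaves it about the same in 21: this step belongs to the 17 with the higher barrier; in SMD acetonitrile raises this step's barrier.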